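In `C=C[N:6]=[N+:4]=[N-:5].CCCC[C:2]#[CH:1]>>C=C[n:6]1[n:4][n:5][cH:1][c:2]1CCCC`, which bonds have to be made and which broken? N6-C2 and N5-C1 have to be made, and no pair of bonded atoms has to be parted. As drawn, from left to right, this step is a 1,3-dipolar cycloaddition of an azide to an alkyne. What stands on the left? One molecule is a vinyl azide, a chain of three nitrogen atoms, N6, N4 and N5, drawn with a positive formal charge on N4 and a negative formal charge on N5. The vinyl group sits on N6, and N5 is the open end of the chain. Its partner is a terminal alkyne: C2-C1 is the triple bond, with a butyl chain on C2 and a hydrogen on C1. And on the right? You find one molecule, with a five-membered ring of three nitrogen atoms and two carbon atoms, and with no formal charges. Where do the groups end up? N6-C2 joins the nitrogen bearing the vinyl group to the carbon bearing the butyl chain. You therefore find these two groups on neighbouring ring atoms in the product. N5-C1 is the other new bond, and it joins the open end of the azide chain to the carbon bearing the hydrogen. C2-C1, a triple bond on the left, is drawn as a ring bond on the right. Both reaction energies are differences between the separate, relaxed molecules of the two sides, product side less reactant side; the class is one in which two molecules become one; the geometries, the harmonic frequencies and the energies all come from one level, B3LYP-D3(BJ)/def2-SVP in the gas phase. In electronic energy the reaction energy is -71.5 kcal/mol, with zero-point energy -66.5 kcal/mol: this step's correction comes to +5.0 kcal/mol. The correction is a change in zero-point energy, the energy that every vibration keeps even at absolute zero: where two molecules join, part of their translation and rotation turns into new vibrations, which add to the product side's zero-point energy. Across all classes, over 22,029 computed steps in which two molecules become one (none larger than 28 non-hydrogen atoms), the corrections centre on a median of +4.5 kcal/mol, with four in five between +3.4 kcal/mol and +5.6 kcal/mol; so a step of no known class is estimated by its electronic reaction energy plus 4.5 kcal/mol, with 1.1 kcal/mol as the margin. That margin comes from the classes counted, most of them cycloadditions, and holds less often outside them. For the 427 steps counted in this class alone the correction has a median of +4.9 kcal/mol and spans +4.3 kcal/mol to +5.3 kcal/mol in four cases of five; this step's own correction lies inside that range. To estimate the reaction energy with zero-point energy of a further step of this class, add 4.9 kcal/mol to its electronic reaction energy and allow 0.6 kcal/mol (how far that range reaches from its median); it is the correction's spread that the margin measures: how accurate the reaction energy is at this level is another matter. For this step the coarser estimate is -67.0 kcal/mol, the computed value -66.5 kcal/mol: 0.5 kcal/mol away, inside the coarser rule's margin of 1.1 kcal/mol. By the class's median, -71.5 kcal/mol plus 4.9 kcal/mol, the estimate for this step is -66.6 kcal/mol: a gap of 0.1 kcal/mol to the computed -66.5 kcal/mol, inside the class's margin of 0.6 kcal/mol; here the class's rule comes nearer.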